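The forecaster's first thought on seeing `S(/C=C/c1cccn[c:5]1[Cl:6])(c1ccc(Cl)cc1)(=O)=O.C[S-:2]>>C(/S(=O)(c1ccc(Cl)cc1)=O)=C\c1[c:5]([S:2]C)nccc1.[Cl-:6]` was that C5 should be well activated. The drawing shows an attack by an anion at a halogen-bearing aromatic carbon. Two bonds change in this drawing: C5-S2 forms and C5-Cl6 breaks, and the chlorine leaves as an anion.

The forecaster reasoned that the ring nitrogen beside C5 could take up negative charge and withdraw electrons. It reasoned that the vinyl sulfone on the neighbouring ring position could spread charge through its alkene toward the sulfonyl group. The forecaster expected this activation to hold the barrier down. The forecaster mistook the thiolate for a delocalised anion, though its charge sits on sulfur, and judged that it would be a less aggressive attacker than an alkoxide. In the gas phase the bare thiolate should bind the substrate strongly before any bond changes. Counting from that bound arrangement should remove the long-range attraction, and the forecaster argued that the barrier would be a real climb.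

For the geometry, the forecaster reasoned that the charge-delocalising ring would give a fairly balanced transition state. The C5-S2 bond should be well formed there but clearly longer than a normal aryl sulfide bond. The forecaster thought that C5-Cl6 would stretch as well, since chloride should loosen as sulfur attacks.

What does the calculation say about these points? The origin of both energies and geometries is OrbMol v2 (a neural network potential). The zero is the complex of the two partners, in gas-phase electronic energy. For the step as drawn, the calculation finds a barrier that comes to 5.5 kcal/mol. The blind forecast of 13.0 kcal/mol for the barrier turned out 7.5 kcal/mol too high. The energetic balance of the step is a reaction energy that comes to -33.5 kcal/mol from start to end of the path, the products lying together as one complex. The start is one located arrangement of the partners, in one conformer, which need not be the lowest.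

The two changing bonds come next. GFN2-xTB provided charges and Wiberg bond orders. The new bond appears as C5-S2 at 1.78 Å at the path's product end. The computed saddle point shows a bond order of 0.34 for C5-S2 in the transition structure and C5-S2 at 2.51 Å at the saddle. The guess of 2.15 Å for C5-S2 proved 0.36 Å too short. The bond to chlorine appears as C5-Cl6 at 1.74 Å at the reactant end. The optimised saddle point has a bond order of 0.92 for C5-Cl6 at the transition state and C5-Cl6 at 1.78 Å at the transition state. The forecast of 2.05 Å for C5-Cl6 came out 0.27 Å too long. The potential approximates ωB97M-V in def2-TZVPD. The energy of the saddle point was lowered by three tenths of a kcal/mol, a correction fitted to DFT on like steps.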